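Let us start at the reactant end of the path, before any bond has started to change. You have two separate molecules in front of you, and the step you are going to follow runs `N#CC[N:3]=[N+:8]=[N-:4].C[C:2](C)=[CH:1]C=O>>C[C:2]1(C)[N:3](CC#N)[N:8]=[N:4][C@H:1]1C=O`. As drawn, from left to right, this step is a 1,3-dipolar cycloaddition of an azide to an alkene.

Take the azide, `N#CC[N:3]=[N+:8]=[N-:4]`. What do you see? You see a chain of three nitrogens, with N3 at one end, N8 in the middle and N4 at the other end. N8 is drawn with a positive formal charge and N4 with a negative one. N3 carries a methylene group, and that methylene carries a cyano group.

Now the alkene, `C[C:2](C)=[CH:1]C=O`. Its double bond joins C2 to C1. What sits on those two carbons? C2 carries two methyl groups and has no hydrogen. C1 carries one hydrogen and an aldehyde group, so the carbonyl of the aldehyde stands next to the double bond.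

Which atoms have to meet? Read the labels across the arrow. N3 ends up bonded to C2, so N3-C2 forms. N4 ends up bonded to C1, so N4-C1 forms. That makes two new bonds, one at each end of the nitrogen chain, and each goes to a different carbon of the alkene.

What gives way in exchange? N3-N8 drops to a single bond, and C2-C1 drops to a single bond. No bond breaks outright. N8-N4 is drawn double on both sides of the arrow, and the formal charges on N8 and N4 are gone in the product, `C[C:2]1(C)[N:3](CC#N)[N:8]=[N:4][C@H:1]1C=O`. There C2, N3, N8, N4 and C1 stand in one ring. C2 still carries its two methyl groups, C1 its aldehyde group, and N3 its methylene with the cyano group.

At the saddle point between these two ends, the reacting atoms form a ring of five atoms. So how high is that saddle point, and how far have the two new bonds come when the path reaches it?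

Counted from the complex of the two partners, the energies are electronic, at B3LYP-D3(BJ)/def2-SVP in the gas phase; how far a bond has come is measured by the share made of its change in Wiberg bond order from end to end of the path. The barrier comes to 18.3 kcal/mol, the reaction energy to -16.1 kcal/mol. The saddle point has N3-C2 at 2.10 Å (bond order 0.34) and N4-C1 at 2.22 Å (bond order 0.32). There the two forming bonds have come 35% of their way on the mean; in its class, 434 steps computed alike, the median is 35% and eight of ten lie between 26% and 39%: this step lies inside that span. These steps split at their median reaction energy, -21.0 kcal/mol: the more downhill half has its saddle points at a median of 34%, the other half at 37%: in this class the bonds have come less far at the saddle points of the more downhill steps; this step is of the less downhill half. Three classes computed alike, in the order of their median reaction energies, each with that median and with the median of how far the bonds have come at its saddle points: a 1,3-dipolar cycloaddition of a sulfine (a thiocarbonyl oxide) to an alkyne, 405 steps: -57.5 kcal/mol, 30%; this step's class, 434 steps: -21.0 kcal/mol, 35%; an ester pyrolysis (syn elimination of an acid from a carboxylic or carbonic ester), 54 steps: +9.6 kcal/mol, 53%. In this step's class the bonds have come within 9 points of the class's median in eight of ten or more of the steps: so much to allow for on a next step of the class; less far the more downhill that next step is. At the more reliable ωB97M-V/def2-TZVP the median reaction energy for the 1,3-dipolar cycloaddition of a sulfine to an alkyne would be about -50 kcal/mol in place of -57.5 kcal/mol.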